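`C[N:2]=[N+:3]=[N-:4].C[C:8](C=O)=[CH2:9]>>C[N:2]1[N:3]=[N:4][C@:8](C)(C=O)[CH2:9]1`

`C[N:2]=[N+:3]=[N-:4].CC(C)[C:8](C)=[CH2:9]>>CC(C)[C@:8]1(C)[N:4]=[N:3][N:2](C)[CH2:9]1`

The two reactions shown share their class: either one, taken from left to right as drawn, is a 1,3-dipolar cycloaddition of an azide to an alkene.

Both left-hand sides hold the same azide: a methyl group on N2, then the chain N2, N3, N4, with a formal plus charge on N3 and a formal minus charge on N4. Beside it stands an alkene with its double bond between C8 and C9. C9 is a bare methylene end, and C8 carries a methyl group and one further group. Each right-hand side is a single neutral molecule built around a ring of five atoms, running N2, N3, N4, C8, C9. Same bond changes in both reactions: N2-C9 forms and N4-C8 forms, and these two new bonds close the ring. N2-N3 drops to a single bond, and C9-C8 drops to a single bond. The formal charges are gone from the drawing. The one change between the two: the further group on C8 is a formyl group in the formyl member and an isopropyl group in the isopropyl member. In each member it sits directly on C8 on both sides, on an alkene carbon at the left and on a ring carbon at the right. That makes it a group on an atom whose bonds change, C8 being one end of N4-C8.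

The reaction energies compared are electronic ones, from the single level B3LYP-D3(BJ)/def2-SVP; both reaction energies are defined alike: the difference between the separate, relaxed molecules of the two sides, with the left-hand side subtracted; the four numbers rest on the structures optimised in the gas phase; lower means more negative or less positive, and a lower member is named only where the two differ by more than 1.0 kcal/mol.

In the gas phase the formyl member shows a reaction energy of -24.6 kcal/mol, the isopropyl member one of -30.0 kcal/mol, so that the isopropyl member lies 5.4 kcal/mol lower.

The formyl member has a reaction energy of -24.8 kcal/mol in a conductor-like polarizable continuum model of toluene, the isopropyl member one of -30.6 kcal/mol; the isopropyl member's reaction energy is the lower of the two, by 5.8 kcal/mol.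

On paper, the isopropyl member's reaction forwards and the formyl member's backwards add up to an exchange, whose energy is the isopropyl member's reaction energy less the formyl member's.

From the gas phase to the conductor-like model of toluene, -0.2 kcal/mol is the shift of the formyl member's reaction energy and -0.6 kcal/mol that of the isopropyl member's; the difference between the two changes by 0.4 kcal/mol, from -5.4 kcal/mol to -5.8 kcal/mol.

For this class the count runs over 837 pairs, which draw on 758 reactions: signs aside, the median is 0.5 kcal/mol for a reaction energy's shift and 0.3 kcal/mol for a difference's change, and 0.7 kcal/mol bounds the change in eight pairs out of ten; 574 pairs can be ranked in the gas phase, and in the conductor-like model of toluene the ranking is unchanged in 541, reversed in none and lost, as too close, in 33; this pair was itself counted for the class.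

Given a further pair from this class, the difference in the conductor-like model of toluene can be put equal to the one in the gas phase, a rule that is off by 0.7 kcal/mol or less eight times out of ten; of the 574 ranked pairs the ranking survives in 541; single reaction energies are shifted more, but less than twice as much: 0.5 kcal/mol against 0.3 kcal/mol in the median; the counts compare one setting with the other and give no verdict on the continuum model.

Held against that rule, this pair's difference changes by 0.4 kcal/mol, within the rule's 0.7 kcal/mol; the ranking is the same both times: the isopropyl member lies lower in the gas phase and in the conductor-like model of toluene.

How often such an estimate holds was counted on some computed cases of the class; for further cases it may hold less often.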